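A: Start at the reactant end of the path, with the silicon still on nitrogen. The reactant is `C[Si:4](C)(C)[N:5]([CH:8]=[O:7])c1ccncc1`. Si4 carries three methyl groups and is bonded to N5. N5 also holds a pyridine ring and C8, and C8 carries one hydrogen and is double-bonded to O7.

B: So the silyl group and the carbonyl oxygen are separated by N5 and C8. Where does Si4 have to go?

A: To O7. The step as drawn is `C[Si:4](C)(C)[N:5](c1ccncc1)[CH:8]=[O:7]>>C[Si:4](C)(C)[O:7]/[CH:8]=[N:5]/c1ccncc1`. As drawn, from left to right, this step is a 1,3-shift of a silyl group from nitrogen to oxygen.

B: Which bonds does the drawing change?

A: Si4-O7 forms and Si4-N5 breaks. In the drawing, N5-C8 rises to a double bond and C8-O7 drops to a single bond.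

B: Does anything in the pyridine ring change?

A: In the drawing, no: the ring stands on N5 on both sides, C8 keeps its hydrogen, and Si4 keeps its three methyl groups.

B: Two things stay open, then: where the transition state lies, and how high it stands. Which terms do the numbers carry?

A: Barriers are counted from the minimum at the reactant end of the path; unless something else is named they are given in electronic energy, in the gas phase, at B3LYP-D3(BJ)/def2-SVP. Also, by bond order is meant the Wiberg bond order in the IAO basis.

B: Then follow Si4 along the path. How does it stand toward O7 and N5 at the start of the stretch?

A: At 2% of the stretch of the path in which the bonds change the electronic energy at B3LYP-D3(BJ)/def2-SVP in the gas phase is 8.1 kcal/mol above the minimum at the reactant end of the path, with Si4-O7 at 2.64 Å (bond order 0.06), Si4-N5 at 1.88 Å (0.68).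

B: Where does the transition state lie?

A: The transition state comes at 38% of the stretch of the path in which the bonds change.

B: And by bond order, how does that transition state rank?

A: The two forming and breaking bonds have made 47% of their change in bond order at the transition state, on average: by that measure (under 40% early, over 60% late) it is central; where it lies on the way, in per cent of the stretch, is another measure.

B: How high is it?

A: The calculation gives a barrier in electronic energy above the minimum at the reactant end of the path at B3LYP-D3(BJ)/def2-SVP in the gas phase that comes to 19.6 kcal/mol. Beside that stands a barrier in electronic energy above the minimum at the reactant end of the path at ωB97M-V/def2-TZVP//B3LYP-D3(BJ)/def2-SVP in the gas phase that comes to 18.1 kcal/mol.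

B: Along the path the bonds change in one stage. Back to Si4, O7 and N5. Where do they stand at the close of the stretch?

A: At 99% of the stretch of the path in which the bonds change the electronic energy at B3LYP-D3(BJ)/def2-SVP in the gas phase is 6.9 kcal/mol above the minimum at the reactant end of the path, with Si4-O7 at 1.77 Å (bond order 0.65), Si4-N5 at 2.68 Å (0.07). At 99% of that stretch the path is not yet at its end: the energy there lies 5.6 kcal/mol above the minimum at the product end of the path. The step carries a 1.3 kcal/mol reaction energy in electronic energy between the minima at the two ends of the path at B3LYP-D3(BJ)/def2-SVP in the gas phase.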